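Which bonds change in the step `C[C:9](CN[CH:4]([OH:1])[CH2:5]N)=[O:6]>>C[C:9](CN[CH:4]=[O:1])([OH:6])[CH2:5]N`, and how far is its barrier corrected? The ring of atoms in which the bonds change holds six atoms at the saddle point: C4, C5, C9, O6, H1 and O1. A carbon-carbon bond forms, a hydrogen-oxygen bond forms, a carbon-carbon bond breaks, a hydrogen-oxygen bond breaks, a carbon-oxygen single bond becomes a double bond and a carbon-oxygen double bond becomes a single bond: this pattern the step shares with the other members of its class, steps that start from one molecule, all from two public data sets, all recomputed at one level. Membership goes by the changing bonds and by which of them share an atom, not by what else the molecule bears; the largest member has 10 non-hydrogen atoms. The reactant `C[C:9](=[O:6])CN[CH:4]([OH:1])[CH2:5]N` is an open-chain molecule. Its ketone carbon C9 carries a methyl group, the double-bonded O6 and a methylene group bonded to a secondary amine nitrogen. That nitrogen is bonded to C4, which also bears one hydrogen, the hydroxyl oxygen O1 with its hydrogen H1, and C5. C5 is a methylene carbon bearing a primary amino group. Two atoms, the methylene carbon and the nitrogen, separate C4 from C9 in the chain. C4-C5 breaks and C5-C9 forms, while in the same step O1-H1 breaks and O6-H1 forms. C4-O1 rises to a double bond and C9-O6 drops to a single bond. New in the product `C[C:9]([OH:6])([CH2:5]N)CN[CH:4]=[O:1]` are the hydroxyl group on C9, which now also bears C5 with its amino group, and the formyl group on the nitrogen, in which C4 bears O1 and one hydrogen. B3LYP-D3(BJ)/def2-SVP, gas phase, for energies, geometries and harmonic frequencies alike; in this class one molecule passes through the saddle point, and both barriers count from the minimum at the reactant end of the path. To the electronic barrier is added the change in zero-point energy, the energy that a molecule's vibrations keep even at absolute zero. This step's barrier goes from 62.4 kcal/mol in electronic energy to 57.6 kcal/mol with zero-point energy: by -4.8 kcal/mol. 162 of this class's steps give a median correction of -3.3 kcal/mol; their middle four fifths span -4.6 kcal/mol to -2.2 kcal/mol; the step told here lies under that range. Taking 3.3 kcal/mol off the electronic barrier of each of these steps gave the one with zero-point energy to within 1.3 kcal/mol in at least four cases in five: the margin to keep. On this step the rule predicts 59.1 kcal/mol, the calculation finds 57.6 kcal/mol, 1.5 kcal/mol away, outside the margin. B3LYP-D3(BJ)/def2-SVP puts this step's electronic barrier too low: on the same geometries ωB97M-V/def2-TZVP gives 71.1 kcal/mol.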